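The forecaster thought first of a methyl group hopping between two neighbouring heteroatoms. The structures say as much to anyone who reads them: in `[H]/N=C(\C)[NH:4][O:8][CH3:2]` the methyl carbon C2 hangs on O8, and O8 is bonded to N4; in `[H]/N=C(\C)[N@@H+:4]([O-:8])[CH3:2]` the same carbon sits on N4, which now carries a formal positive charge, while O8 carries a formal negative one. C2-N4 forms and C2-O8 breaks, and nothing else in the drawing is rewired.

What would a reader without a computer make of that? The forecaster reasoned that the charged product, left without any surroundings to steady its charges, should lie above the neutral reactant, so that the transition state should be late. It argued that a saturated methyl carbon could not bridge two atoms the way an unsaturated migrating group could. The forecaster pictured a tight triangle of C2, N4 and O8, and it expected both partial bonds to be stretched and weak there. It expected the two lengths to be almost equal, with the forming bond the slightly shorter one. The forecaster judged that N4 would have to give its lone pair to C2 in competition with the neighbouring imine, and that O8 would be a poor leaving end. From this it concluded that the barrier should be that of a methyl shift of the forbidden kind.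

What has to be known to begin with? The shape of the path: the path has a single stage. Then the geometry of the saddle point, bond by bond. The forming bond is found as C2-N4 at 1.80 Å at the transition state, to be set beside C2-N4 at 1.50 Å at the product end of the path. The blind forecast of 1.95 Å for C2-N4 at the transition state is 0.15 Å longer than the calculated value and counts as a hit. The breaking bond starts as C2-O8 at 1.42 Å at the reactant end of the path, and the optimised saddle point has C2-O8 at 1.86 Å at the transition state. On this second distance, the forecast of 2.00 Å for C2-O8 is 0.14 Å longer than the calculated value and counts as a hit.

Lengths alone do not tell how far the bonding has shifted. A convention is needed for that question: by bond order is meant the Wiberg bond order in the IAO basis, by charge the IAO charge, at B3LYP-D3(BJ)/def2-SVP. With it, C2-N4 stands at 52% of its change in bond order at the transition state, and C2-O8 stands at 63% of its change in bond order. Averaged, the two forming and breaking bonds have made 58% of their change in bond order on average, and the computed measure of how evenly the two changes run is a synchronicity of 0.90 at the transition state. As to where the saddle point lies along the path, the blind forecast that the transition state would be late does not hold: this is a central transition state.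

Where does the charge go meanwhile? The oxygen is the atom to ask about. The calculation has O8 with a charge of -0.29 e at the reactant end of the path and O8 with a charge of -0.55 e at the transition state.

How high is the climb? A second convention comes in here: energies are given in electronic energy at M06-2X/def2-TZVP//B3LYP-D3(BJ)/def2-SVP in the gas phase, unless something else is named, and a barrier is counted from the minimum at the reactant end of the path. The two ends of the path are separated by a 17.3 kcal/mol reaction energy in electronic energy between the minima at the two ends of the path at M06-2X/def2-TZVP//B3LYP-D3(BJ)/def2-SVP in the gas phase. Does the height depend on the functional used for the energy? In answer, keeping the structures of the saddle point and of the minima on both sides as B3LYP-D3(BJ)/def2-SVP gave them, the barrier in electronic energy above the minimum at the reactant end of the path in the gas phase is 77.2 kcal/mol at B3LYP-D3(BJ)/def2-SVP, 76.2 kcal/mol at ωB97M-V/def2-TZVP and 78.5 kcal/mol at M06-2X/def2-TZVP. For the height of the climb, the blind forecast of 52.0 kcal/mol for the barrier in electronic energy above the minimum at the reactant end of the path at M06-2X/def2-TZVP//B3LYP-D3(BJ)/def2-SVP in the gas phase lies 26.5 kcal/mol under the calculated value.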